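`C[C:5]#[N+:7][S-:2].CC(=O)O[C:3]1=[CH:4]CCC1`

The task is to state how high the barrier of this step is and which choices that number depends on.

C3 of the ring alkene `CC(=O)O[C:3]1=[CH:4]CCC1` carries the acetoxy group through its oxygen, and its neighbour C4 carries one hydrogen. Both atoms belong to a five-membered ring. The partner `C[C:5]#[N+:7][S-:2]` has a methyl group on C5, and C5 is linked through N7 to S2, with the formal positive charge on N7 and the formal negative charge on S2. The step as drawn is `C[C:5]#[N+:7][S-:2].CC(=O)O[C:3]1=[CH:4]CCC1>>CC(=O)O[C@@:3]12CCC[C@@H:4]1[C:5](C)=[N:7][S:2]2`.

As drawn, from left to right, this step is a 1,3-dipolar cycloaddition of a nitrile sulfide to an alkene.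

C5-C4 and S2-C3 are the two bonds that form. C4-C3 drops to a single bond, and C5-N7, drawn triple on the left, is drawn double on the right. The product thus holds a new five-membered ring fused to the old one.

The forecaster reasoned that this dipole was fragile and weakly bonded to sulfur. It reasoned that such a dipole would react readily. The forecaster expected the electron-rich enol acetate to help somewhat, and the ester group and the ring at C3 should add some resistance. The forecaster expected a strongly exothermic reaction because, by its mistaken tally, two sigma bonds and a carbon-nitrogen double bond would replace one pi bond and one weak dipole bond; in fact the two sigma bonds replace two pi bonds, and the N7-S2 bond is kept.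

Energies need a stated convention: energies are given in electronic energy at ωB97M-V/def2-TZVP//B3LYP-D3(BJ)/def2-SVP in the gas phase, unless something else is named, and a barrier is counted from the separated molecules. For this saddle point the calculation gives a barrier in electronic energy above the separated molecules at ωB97M-V/def2-TZVP//B3LYP-D3(BJ)/def2-SVP in the gas phase that comes to 11.8 kcal/mol. The blind forecast of 11.0 kcal/mol for the barrier in electronic energy above the separated molecules at ωB97M-V/def2-TZVP//B3LYP-D3(BJ)/def2-SVP in the gas phase lies 0.8 kcal/mol under the calculated value and counts as a hit.

The structures now stay fixed while the method varies, and the barrier in electronic energy above the separated molecules in the gas phase, always with the saddle point and the minima on both sides as optimised at B3LYP-D3(BJ)/def2-SVP, comes to 6.8 kcal/mol at B3LYP-D3(BJ)/def2-SVP, 11.8 kcal/mol at M06-2X/6-311+G(d,p), 13.8 kcal/mol at M06-2X/def2-TZVP and 11.8 kcal/mol at ωB97M-V/def2-TZVP. Set against B3LYP-D3(BJ)/def2-SVP, M06-2X/6-311+G(d,p)//B3LYP-D3(BJ)/def2-SVP raises the barrier, counted from the separated molecules, by 5.0 kcal/mol, both in electronic energy in the gas phase. Likewise, set against B3LYP-D3(BJ)/def2-SVP, M06-2X/def2-TZVP//B3LYP-D3(BJ)/def2-SVP raises the barrier, counted from the separated molecules, by 7.0 kcal/mol, both in electronic energy in the gas phase.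

Last comes the continuum solvent, in four settings. For one solvent, going from the gas phase to a conductor-like polarizable continuum model of acetonitrile at B3LYP-D3(BJ)/def2-SVP, in electronic energy, raises the barrier, counted from the separated molecules, by 4.1 kcal/mol, and going from the gas phase to the SMD (solvation model based on density) continuum model of acetonitrile at B3LYP-D3(BJ)/def2-SVP, in electronic energy, raises the barrier, counted from the separated molecules, by 4.9 kcal/mol. For the other solvent, going from the gas phase to a conductor-like polarizable continuum model of toluene at B3LYP-D3(BJ)/def2-SVP, in electronic energy, raises the barrier, counted from the separated molecules, by 2.1 kcal/mol, and going from the gas phase to the SMD (solvation model based on density) continuum model of toluene at B3LYP-D3(BJ)/def2-SVP, in electronic energy, raises the barrier, counted from the separated molecules, by 3.7 kcal/mol.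

The step leads on to the product. The path spans a reaction energy of -42.8 kcal/mol in electronic energy between the minima at the two ends of the path at ωB97M-V/def2-TZVP//B3LYP-D3(BJ)/def2-SVP in the gas phase. The geometry's own method yields a reaction energy of -32.7 kcal/mol in electronic energy between the minima at the two ends of the path at B3LYP-D3(BJ)/def2-SVP in the gas phase. The separated sides show a reaction energy of -54.5 kcal/mol in electronic energy between the separate, relaxed molecules of the two sides at ωB97M-V/def2-TZVP//B3LYP-D3(BJ)/def2-SVP in the gas phase. The blind forecast of -48.0 kcal/mol for the reaction energy in electronic energy between the separate, relaxed molecules of the two sides at ωB97M-V/def2-TZVP//B3LYP-D3(BJ)/def2-SVP in the gas phase lies 6.5 kcal/mol over the calculated value.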